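`CC(C)(Br)[C:1]#[CH:6].C[BH:7]C>>CC(C)(Br)[C:1](=[CH2:6])[B:7](C)C`

`CC(C)(F)[C:1]#[CH:6].C[BH:7]C>>CC(C)(F)[C:1](=[CH2:6])[B:7](C)C`

The two reactions shown share their class: either one, taken from left to right as drawn, is a hydroboration of an alkyne by a free monomeric borane, boron and hydrogen adding to one side over four centres.

The bromo member and the fluoro member differ in a single atom: where the bromo member carries bromine, the fluoro member carries fluorine. The left-hand side of each reaction holds two molecules. One is an alkyne, with a terminal carbon C6 bearing one hydrogen and an inner carbon C1 joined to a saturated carbon that carries two methyl groups and the halogen. The other is dimethylborane, with H7 on the boron B7. The right-hand side holds one molecule, an alkene with a methylene end at C6 and with B7 on C1. The new bonds are C1-B7 and C6-H7, and B7-H7 is gone. C1-C6 is drawn triple on the left-hand side and double on the right-hand side. On both sides of both members, the halogen stands on the saturated carbon next to C1, and its own bond is drawn alike throughout.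

A reaction energy is, for both members, the difference between the separate, relaxed molecules of the two sides, left-hand side subtracted from right-hand side; the level B3LYP-D3(BJ)/def2-SVP and the gas phase are common to the four reaction energies; which member has the lower, that is the more negative, reaction energy is said only for differences above 1.0 kcal/mol; neither kind of energy has structures of its own: structures and harmonic frequencies are those of B3LYP-D3(BJ)/def2-SVP; in the free energies the temperature is 298.15 K and each molecule is an ideal gas at 1 atm; a product that is one molecule has less free motion than the two reactants had, and only the free energy counts that loss of entropy.

The bromo member's reaction energy in electronic energy amounts to -52.6 kcal/mol, the fluoro member's to -54.9 kcal/mol; the two differ by 2.3 kcal/mol, with the fluoro member the lower.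

In free energy the reaction energy of the bromo member is -36.0 kcal/mol and that of the fluoro member -38.8 kcal/mol, so that the fluoro member lies 2.8 kcal/mol lower.

On paper, the fluoro member's reaction forwards and the bromo member's backwards add up to an exchange, whose energy is the fluoro member's reaction energy less the bromo member's.

From electronic energy to free energy, +16.6 kcal/mol is the shift of the bromo member's reaction energy and +16.1 kcal/mol that of the fluoro member's; the difference reads -2.3 kcal/mol in electronic energy and -2.8 kcal/mol in free energy and so changes by 0.5 kcal/mol.

In this class, where 90 pairs of 68 reactions are counted, by size, reaction energies shift by 15.7 kcal/mol in the median and differences change by 0.4 kcal/mol; eight in ten differences change by no more than 0.8 kcal/mol; a lower member is named in electronic energy in 57 pairs; in free energy that member stays lower in 54, gives way in none, and the call is too close in 3; this pair was itself counted for the class.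

If a further pair from the class is to be judged, the difference in electronic energy serves as the estimate in free energy, to within 0.8 kcal/mol eight times out of ten; of the 57 ranked pairs the ranking survives in 54; single reaction energies are shifted at least twice as much, 15.7 kcal/mol against 0.4 kcal/mol in the median; the 0.8 kcal/mol reflects how the differences scatter, not how accurate the harmonic treatment is.

The rule, applied to this pair, misses by 0.5 kcal/mol, within the 0.8 kcal/mol allowed; the ranking is the same both times: the fluoro member lies lower in electronic energy and in free energy.

How often such an estimate holds was counted on some computed cases of the class; for further cases it may hold less often.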